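Which bonds have to be made and broken in `O=C(C(F)(F)F)[C:2]1=[C:3](Cl)[C:7](=[O:8])[C:5](=[O:9])[O:1]1>>[O+:9]#[C-:5].O=C(C(F)(F)F)[C:2](=[O:1])[C:3](Cl)=[C:7]=[O:8]`?

The step drawn here, read from left to right, is a loss of carbon monoxide from a furan-2,3-dione to an alpha-oxoketene.

Two bonds break, O1-C5 and C5-C7, and both belong to C5. No bond forms between atoms that stand apart on the reactant side; the remaining changes are changes of bond order between atoms already joined.

What does the molecule on the left hold at these atoms? The reactant, `[O:9]=[C:5]1[O:1][C:2](C(=O)C(F)(F)F)=[C:3](Cl)[C:7]1=[O:8]`, has a five-membered ring with O1 as its ring oxygen. C5 and C7 are neighbouring ring carbonyl carbons, with O9 on C5 and O8 on C7. C3-C2 is the double bond of the ring. C2 carries the trifluoroacetyl group, and C3 carries a chlorine atom.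

What becomes of C5? With O9 it makes up carbon monoxide, `[C-:5]#[O+:9]`, the first of two product molecules. C5-O9 is drawn as a double bond in the ring and as a triple bond in this product.

What becomes of the rest of the ring? The second product, `[O:8]=[C:7]=[C:3](Cl)[C:2](=[O:1])C(=O)C(F)(F)F`, is an open chain. O1-C2 rises to a double bond, which makes C2 a ketone carbon beside the carbonyl carbon of the trifluoroacetyl group. C3-C2 drops to a single bond. C7-C3 rises to a double bond, and C3, C7 and O8 form the ketene unit at the end of the chain.

Throughout this class one molecule becomes two; energies, geometries and harmonic frequencies alike come from B3LYP-D3(BJ)/def2-SVP, gas phase; a reaction energy here is the product side's energy less the reactant side's, taken between the separate, relaxed molecules of the two sides.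

This step has an electronic reaction energy of 19.3 kcal/mol; with zero-point energy it stands at 15.4 kcal/mol: a correction of -3.9 kcal/mol.

The correction is a change in zero-point energy, the energy that every vibration keeps even at absolute zero: one molecule ends as two, so some vibrations have turned into free motion, and the product side holds less zero-point energy.

Class aside, over 8,144 computed steps in which one molecule becomes two, none larger than 24 non-hydrogen atoms, the corrections centre on a median of -3.8 kcal/mol, with four in five between -5.0 kcal/mol and -2.4 kcal/mol; for a step whose class is not counted, that gives: electronic reaction energy less 3.8 kcal/mol, margin 1.4 kcal/mol.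

For the 350 steps counted in this class alone the correction has a median of -4.3 kcal/mol and spans -4.5 kcal/mol to -3.9 kcal/mol in four cases of five; this step lies at the upper end of that range.

The finer rule puts the reaction energy with zero-point energy of a further step of the class at its electronic reaction energy less 4.3 kcal/mol, margin 0.4 kcal/mol, that range's farthest reach from its median; it is the correction's spread that the margin measures: how accurate the reaction energy is at this level is another matter.

For this step the count of molecules alone leads to 15.5 kcal/mol, the calculation to 15.4 kcal/mol: a gap of 0.1 kcal/mol, inside the count's margin of 1.4 kcal/mol.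

Worked with the class's median, 19.3 kcal/mol less 4.3 kcal/mol comes to 15.0 kcal/mol, 0.4 kcal/mol from the computed 15.4 kcal/mol, inside the class's margin of 0.4 kcal/mol; on this step the rule by the count of molecules is the closer of the two. This step's electronic reaction energy is better taken from ωB97M-V/def2-TZVP, which on the same geometries gives +12.1 kcal/mol.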